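Two bonds have to change in `[c:3]1([Cl:1])nc(c(=O)n(c1-c1c(F)cc(F)cc1F)-c1ccccc1)-n1nccc1.C1[NH:7]CCC1>>c1(F)c(-c2n(c(c(-n3nccc3)n[c:3]2[NH+:7]2CCCC2)=O)-c2ccccc2)c(cc(c1)F)F.[Cl-:1]`: C3-N7 forms and C3-Cl1 breaks. The drawing shows an attack of a neutral amine on a heteroaryl carbon that carries chlorine. In the substrate, C3 is a ring carbon that bears chlorine, and its neighbours in the ring are a nitrogen and the carbon that carries the trifluorophenyl group. The pyrrolidine brings N7, a ring nitrogen with one hydrogen. In the product, N7 is bonded to C3, keeps that hydrogen and bears a positive charge, and the chlorine is a separate chloride anion. Both reactants are neutral, whereas the two products carry opposite charges. How high is the saddle point that lies between these two sides? In which kind of energy is that height quoted, and from which zero is it counted? How far does the number move when either choice changes?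

To put numbers on these questions, the scale is gas-phase electronic energy, from the isolated molecules, unless noted. The neural network potential OrbMol v2 produced both energies and geometries. In that convention the calculation gives the step a barrier of 24.8 kcal/mol, in electronic energy, above the isolated molecules. The next kind of energy on hand is free energy, with its low modes treated after Grimme. In that treatment the entropy of each vibration lies between that of a harmonic oscillator and that of a free rotor, closer to the rotor the softer the vibration, while zero-point energy and enthalpy stay harmonic. The same saddle point then carries a barrier of 41.0 kcal/mol, in free energy (298 K, 1 atm, low modes treated after Grimme), above the isolated molecules. In free energy, the barrier counted from the separate molecules is 16.2 kcal/mol above its value in electronic energy. A single initial conformer lies behind the barrier.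

From where is the barrier counted? The isolated molecules are one zero, and the two partners lying together as one minimum are the other. In electronic energy, the saddle point has a barrier of 37.1 kcal/mol, in electronic energy, above the partners' complex. From the complex of both partners the electronic barrier is 12.3 kcal/mol higher than from the separate molecules. In free energy, the same count gives a barrier of 38.6 kcal/mol, in free energy, above the partners' complex.

This step has a reaction energy of -14.2 kcal/mol, in electronic energy, from start to end of the path, with the products still together as an ion pair (the zero here is the complex, not the separate molecules). The potential aims to copy ωB97M-V with def2-TZVPD. To agree with DFT on like steps, the energy of the saddle point was lowered by three tenths of a kcal/mol.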